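The groups on and next to the reacting atoms stand in the reaction as drawn: `c1cc([C:6]#[N+:2][S-:8])ccc1C1CC1.Cl[C:5]#[CH:3]>>Cl[c:5]1[c:6](-c2ccc(C3CC3)cc2)[n:2][s:8][cH:3]1`. The step drawn here, read from left to right, is a 1,3-dipolar cycloaddition of a nitrile sulfide to an alkyne. In the nitrile sulfide `[S-:8][N+:2]#[C:6]c1ccc(C2CC2)cc1`, C6 carries an aryl group, a benzene ring with a cyclopropyl group at the para position. N2 stands between C6 and S8 and carries no further group. As drawn, N2 bears the formal positive charge and the terminal S8 the formal negative charge. C6 and N2 share a triple bond, whereas nitrogen and sulfur share a single bond. The cyclopropyl ring holds none of the atoms that react. The alkyne `[CH:3]#[C:5]Cl` has two different ends: C5 carries a chlorine atom, C3 carries a hydrogen atom, and the two carbons share a triple bond. Two bonds form between the two molecules. C6-C5 joins the carbon bearing the aryl group to the carbon bearing chlorine, and S8-C3 joins the sulfur to the carbon bearing hydrogen. No bond breaks in the drawing. C6-N2 and C5-C3 both remain, and neither is drawn as a triple bond in the product. The product `Cl[c:5]1[cH:3][s:8][n:2][c:6]1-c1ccc(C2CC2)cc1` has a new five-membered ring of three carbons, one nitrogen and one sulfur, and the formal charges are gone. In this ring, C5 bears the chlorine, C3 bears the hydrogen and is bonded to sulfur, and C6 bears the aryl group with its cyclopropyl group. Counted from the separated molecules; in this class two molecules meet at the saddle point; all at B3LYP-D3(BJ)/def2-SVP in the gas phase, the geometries and harmonic frequencies too. The energy that vibrations keep at absolute zero, the zero-point energy, differs between starting point and saddle point: that difference is added. The barrier goes from 8.6 kcal/mol in electronic energy to 8.9 kcal/mol with zero-point energy: by +0.3 kcal/mol. In the 337 reactions counted for this class the median correction is +0.5 kcal/mol, four in five from +0.3 kcal/mol to +0.8 kcal/mol. Adding 0.5 kcal/mol to the electronic barrier of each of these reactions gave the one with zero-point energy to within 0.3 kcal/mol in at least four cases in five: the margin to keep. Here: 9.1 kcal/mol by the sum, 8.9 kcal/mol by the calculation: 0.2 kcal/mol apart, inside the margin.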